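`CC(C)[C:3]#[N+:6][O-:9].C[C:4]([N+](=O)[O-])=[CH2:8]`

I start with what has to change. C3, N6 and O9 belong to `CC(C)[C:3]#[N+:6][O-:9]`, and C4 and C8 belong to `C[C:4]([N+](=O)[O-])=[CH2:8]`. An isopropyl group sits on C3. C4 carries a methyl group and the nitro group, and C8 is the methylene end. As drawn, N6 has the formal positive charge and O9 the formal negative charge. The C4-C8 double bond drops to a single bond. C3-N6 is drawn triple in the reactant and double in either product. The isopropyl, methyl and nitro groups take no part in any bond that changes.

Two new bonds have to form, one at C3 and one at O9. Each needs one of the two carbons, C4 or C8, and there are two ways to pair them. That is the fork.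

On the substituted carbon at carbon path, C3-C4 forms and O9-C8 forms: `CC(C)[C:3]#[N+:6][O-:9].C[C:4]([N+](=O)[O-])=[CH2:8]>>CC(C)[C:3]1=[N:6][O:9][CH2:8][C@@:4]1(C)[N+](=O)[O-]`. In `CC(C)[C:3]1=[N:6][O:9][CH2:8][C@@:4]1(C)[N+](=O)[O-]`, C8 stands between O9 and C4.

On the substituted carbon at oxygen path, C3-C8 forms and O9-C4 forms: `CC(C)[C:3]#[N+:6][O-:9].C[C:4]([N+](=O)[O-])=[CH2:8]>>CC(C)[C:3]1=[N:6][O:9][C@:4](C)([N+](=O)[O-])[CH2:8]1`. In `CC(C)[C:3]1=[N:6][O:9][C@:4](C)([N+](=O)[O-])[CH2:8]1`, C8 stands between C3 and C4.

Each product ring has five atoms. The starting molecules are the same and only the pairing differs.

Four things are open. How long are the new bonds at each transition state? How far has each one come? How high is each barrier? Can one path be named over the other?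

To talk about progress along a bond I need a measure. By bond order is meant the Wiberg bond order in the IAO basis, at B3LYP-D3(BJ)/def2-SVP.

I take the substituted carbon at carbon path now. Its optimised saddle point has 2.24 Å for C3-C4 and 2.10 Å for O9-C8 at the transition state of the substituted carbon at carbon path. How far have these two bonds come? C3-C4 stands at 28% of its change in bond order, and O9-C8 stands at 34% of its change in bond order.

Now I turn to the other pairing. The calculation has 2.14 Å for C3-C8 and 2.37 Å for O9-C4 at the transition state of the substituted carbon at oxygen path. I ask the same thing of these two bonds. C3-C8 stands at 33% of its change in bond order, and O9-C4 stands at 19% of its change in bond order.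

Where do these two saddle points stand along their paths? The transition state is early in both paths.

Next come the heights, and I fix my convention for them. Energies are given in electronic energy at ωB97M-V/def2-TZVP//B3LYP-D3(BJ)/def2-SVP in the gas phase, unless something else is named, and a barrier is counted from the separated molecules.

I set the two paths side by side: the barrier in electronic energy above the separated molecules at ωB97M-V/def2-TZVP//B3LYP-D3(BJ)/def2-SVP in the gas phase on the substituted carbon at oxygen path, 10.0 kcal/mol, and that on the substituted carbon at carbon path, 10.4 kcal/mol, are about the same. I look at the gap between them. In the calculation, the barrier in electronic energy above the separated molecules at ωB97M-V/def2-TZVP//B3LYP-D3(BJ)/def2-SVP in the gas phase of the substituted carbon at carbon path and that of the substituted carbon at oxygen path lie 0.4 kcal/mol apart, which counts as about the same.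

Can I name one path now? The substituted carbon at oxygen path and the substituted carbon at carbon path lie too close to name a winner.

The two products are different rings, and I compare them as well. The reaction energy in electronic energy between the separate, relaxed molecules of the two sides at ωB97M-V/def2-TZVP//B3LYP-D3(BJ)/def2-SVP in the gas phase on the substituted carbon at carbon path, -45.6 kcal/mol, is higher than that on the substituted carbon at oxygen path, -52.5 kcal/mol.

I take one final look at the two barriers, this time with the method that built the structures. The barrier in electronic energy above the separated molecules at B3LYP-D3(BJ)/def2-SVP in the gas phase on the substituted carbon at oxygen path, 4.9 kcal/mol, and that on the substituted carbon at carbon path, 5.4 kcal/mol, are about the same.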